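The ring of six atoms in which the bonds change is spread across the two partners of this reaction: `CO/[CH:4]=[CH:5]/[CH:6]=[O:7].CC(C)O[CH:2]=[CH2:9]>>CO[C@H:4]1[CH:5]=[CH:6][O:7][C@@H:2](OC(C)C)[CH2:9]1`. Going round it, the atoms are C4, C5, C6, O7, C2 and C9. As drawn, from left to right, this step is a hetero-Diels-Alder reaction of a heterodiene with an alkene.

In the partner on the left, an unsaturated aldehyde, C4 carries a methoxy group and is double-bonded to C5. C5 is joined by a single bond to C6, and C6 is double-bonded to the carbonyl oxygen O7. In the other partner, C2 carries an isopropoxy group and is double-bonded to C9, a methylene end. Neither partner bears a charge, and neither does the product.

Two bonds form, C4-C9 and O7-C2. C5-C6 rises to a double bond. C4-C5 drops to a single bond, C6-O7 drops to a single bond, and C9-C2 drops to a single bond. In the drawn product, C2 carries both O7 and the isopropoxy oxygen, C4 keeps its methoxy group, and C9 stands in the ring between C4 and C2. C4 and C2 are stereocentres there. The transition state is endo, with the isopropoxy group as reference group.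

Two questions stay open for the path: where the transition state lies, and whether the two new bonds change together or one after the other. Here the level is B3LYP-D3(BJ)/def2-SVP in the gas phase, energies are told in electronic energy and a barrier is measured from the complex of the two partners, save where something else is named. By bond order is meant the Wiberg bond order in the IAO basis. Look at C4-C9 and O7-C2 on the climb. 24% of the way along the stretch of the path in which the bonds change, the electronic energy at B3LYP-D3(BJ)/def2-SVP in the gas phase lies 14.6 kcal/mol above the complex of the two partners; C4-C9 measures 2.22 Å (bond order 0.22), O7-C2 measures 2.42 Å (0.08).

Where does the transition state lie along this stretch? The transition state comes at 45% of the stretch of the path in which the bonds change. The climb to that point comes out as a 20.2 kcal/mol barrier above the complex of the two partners, in electronic energy at B3LYP-D3(BJ)/def2-SVP in the gas phase. Right beside it stands a 23.3 kcal/mol barrier above the complex of the two partners, in electronic energy at ωB97M-V/def2-TZVP//B3LYP-D3(BJ)/def2-SVP in the gas phase.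

Is this transition state early or late? Early or late is judged here by the bond orders: on average the two forming bonds have come 39% of their way at the transition state (early under 40%, late over 60%), which makes it early; the place on the way, in per cent of the stretch, is a second measure.

Which of the two forming bonds has come further at the transition state, C4-C9 or O7-C2? At the transition state, C4-C9 is further along than O7-C2.

Do these two bonds change together, or one after the other? Along the path C4-C9 changes before O7-C2. C4-C9 reaches half of its change at 42% of the stretch of the path in which the bonds change, and O7-C2 reaches half of its change at 67% of that stretch. Along the path the bonds change in one stage.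

Past the transition state, turn again to C4-C9 and O7-C2. 74% of the way along the stretch of the path in which the bonds change, the electronic energy at B3LYP-D3(BJ)/def2-SVP in the gas phase lies 10.8 kcal/mol above the complex of the two partners; C4-C9 measures 1.61 Å (bond order 0.89), O7-C2 measures 1.96 Å (0.51). At 74% of that stretch the path is not yet at its end: the energy there lies 28.3 kcal/mol above the minimum at the product end of the path. The calculation gives a reaction energy that comes to -17.5 kcal/mol between the minima at the two ends of the path, in electronic energy at B3LYP-D3(BJ)/def2-SVP in the gas phase.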